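Seeing the structures, the forecaster thought at once of a shift in which six atoms trade their bonds around a ring. The starting material is `C=CO[C@@H](F)C=C`, written with labels as `F[C@H:2]([O:6][CH:1]=[CH2:5])[CH:4]=[CH2:8]`. O6 links the vinyl carbon C1 to the carbon C2, and C2 also carries the fluorine and the second vinyl group, C4 and C8. In the product `[O:6]=[CH:1][CH2:5][CH2:8]/[CH:4]=[CH:2]\F` the C5-C8 bond forms and the O6-C2 bond breaks. C1-O6 rises to a double bond and C2-C4 rises to a double bond. C5-C1 drops to a single bond and C4-C8 drops to a single bond. The aldehyde sits at one end of the new chain and the fluorine on the alkene at the other.

The forecaster reasoned that everything would happen in a single ring-shaped event in a chair arrangement. It reasoned that the lone pairs of the fluorine could feed the positive character that should build at C2 as the bond to oxygen loosens. The carbon-oxygen bond was therefore expected to be stretched somewhat further than it would be without the fluorine, while the new carbon-carbon bond was expected to trail a little. For the barrier the forecaster pictured two effects that should push it up. The cis placement of the fluorine in the product would put the fluorine in the pseudoaxial site of the chair, which the forecaster thought would carry a small cost. The forecaster argued that the pull of the fluorine would also tighten the bond to oxygen in the starting material. Against these it weighed the help expected from the lone pairs at the top of the climb. The forecaster concluded that both changing bonds should be roughly midway through their change, so that the transition state would be central.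

Now to the optimised saddle point, where the reacting atoms form a ring of six atoms in a chair. For the new carbon-carbon contact the calculation finds C5-C8 measuring 2.32 Å at the transition state; at the far end it becomes an ordinary single bond, with C5-C8 measuring 1.54 Å at the product end of the path. The blind forecast of 2.30 Å for C5-C8 at the transition state was 0.02 Å too short, which counts as a hit. The bond to oxygen starts with O6-C2 measuring 1.39 Å at the reactant end of the path, and the saddle point has O6-C2 measuring 1.90 Å at the transition state. On this second distance, the forecast of 2.00 Å for O6-C2 was 0.10 Å too long, which counts as a hit.

How high is the climb? A word on conventions is needed here: what follows is electronic energy at PBE0-D3(BJ)/def2-SVP on geometries from B3LYP-D3(BJ)/def2-SVP in the gas phase wherever nothing else is named, with each barrier counted from the reactant at its lowest located minimum. Several functionals were tried on the same structures: on the geometries optimised at B3LYP-D3(BJ)/def2-SVP, the saddle point's and those of the minima on both sides, the barrier in electronic energy above the reactant at its lowest located minimum in the gas phase comes to 29.8 kcal/mol at B3LYP-D3(BJ)/def2-SVP, 31.0 kcal/mol at PBE0-D3(BJ)/def2-TZVP, 35.3 kcal/mol at ωB97M-V/def2-TZVP, 35.3 kcal/mol at ωB97X-D/def2-TZVP and 31.9 kcal/mol at PBE0-D3(BJ)/def2-SVP. Regarding the height, the blind forecast of 28.0 kcal/mol for the barrier in electronic energy above the reactant at its lowest located minimum at PBE0-D3(BJ)/def2-SVP//B3LYP-D3(BJ)/def2-SVP in the gas phase was 3.9 kcal/mol too low. The rearrangement as a whole comes with a -15.7 kcal/mol reaction energy in electronic energy between the separate, relaxed molecules of the two sides at PBE0-D3(BJ)/def2-SVP//B3LYP-D3(BJ)/def2-SVP in the gas phase. A continuum around the molecule was also tried, and going from the gas phase to a conductor-like polarizable continuum model of acetonitrile at B3LYP-D3(BJ)/def2-SVP, in electronic energy, moves the barrier, counted from the reactant at its lowest located minimum, by 0.9 kcal/mol, which counts as about the same.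

What remains is the look of the saddle point itself, and this is read from bond orders: by bond order is meant the Wiberg bond order in the IAO basis, by charge the IAO charge, at B3LYP-D3(BJ)/def2-SVP. The optimised structure shows a C5-C8 bond order of 0.33 at the transition state and an O6-C2 bond order of 0.42. Counted as progress, C5-C8 has made 33% of its change in bond order, whereas O6-C2 has made 57% of its change in bond order. In the computed structure at the transition state, O6-C2 is further along than C5-C8, and along the path the bonds change in one stage. The four bonds that only shift their order stand between single and double, with a C1-O6 bond order of 1.38 at the transition state, a C2-C4 bond order of 1.34 and a C5-C1 bond order of 1.52, and beside them a C4-C8 bond order of 1.54. Over the forming and breaking pair, the two forming and breaking bonds have made 45% of their change in bond order on average. As to where that places the saddle point along the way, the blind forecast that the transition state would be central holds: this is a central transition state.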